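We start with what the forecaster could see: the two reactants, the product, the list of bonds that change, the level, the medium and the question; it could see no number of the calculation. We put the step on the board as drawn: `C[C:4]#[N+:8][S-:3].CC[C:5](C=O)=[CH2:1]>>CC[C@:5]1(C=O)[S:3][N:8]=[C:4](C)[CH2:1]1`. The step drawn here, read from left to right, is a 1,3-dipolar cycloaddition of a nitrile sulfide to an alkene. Partner A is `C[C:4]#[N+:8][S-:3]`, which bears S3, C4 and N8, and partner B is `[CH2:1]=[C:5](C=O)CC`, which bears C1 and C5.

We follow the labels. C4 and S3 are the two ends of the three-atom chain of partner A, with N8 between them. C1 is the methylene end of the alkene in partner B, and C5 carries the ethyl group and the aldehyde group. Two bonds form, C4-C1 and S3-C5, while C1-C5 drops to a single bond and C4-N8 drops from a triple to a double bond. The product holds a five-membered ring.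

From the structures alone, the forecaster reasoned that partner A would be an electron-rich dipole and partner B an electron-poor alkene. It reasoned that such a pairing should make the climb an easy one. The forecaster judged that the step would be strongly exothermic, since a dipole and a pi bond would give way to two sigma bonds and a ring. It concluded that the transition state should come early, with both forming bonds still stretched beyond their product lengths. The forecaster thought of the sulfur-carbon contact as long and soft by nature, and it expected S3-C5 to stay the more open of the two at the saddle point.

Now to the calculation, bond by bond. The path ends with C4-C1 measuring 1.52 Å at the product end of the path, and the optimised saddle point has C4-C1 measuring 2.21 Å at the transition state. The forecast of 2.25 Å for C4-C1 is 0.04 Å longer than the calculated value and counts as a hit.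

We turn to the sulfur end. Here the path finishes with S3-C5 measuring 1.88 Å at the product end of the path, and the saddle point has S3-C5 measuring 2.89 Å at the transition state. The forecast of 2.55 Å for S3-C5 is 0.34 Å shorter than the calculated value.

How far have these bonds come in electronic terms? Here by bond order is meant the Wiberg bond order in the IAO basis, by charge the IAO charge, at B3LYP-D3(BJ)/def2-SVP. The computed structure carries a bond order of 0.28 for C4-C1 at the transition state and a bond order of 0.16 for S3-C5. Across the reacting frame we also find a bond order of 2.20 for C4-N8 and a bond order of 1.59 for C1-C5. C4-C1 has made 28% of its change in bond order, and S3-C5 has made 18% of its change in bond order. The two forming bonds have made 23% of their change in bond order on average. The blind forecast that the transition state would be early holds: this is an early transition state.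

Charge moves between the partners as well: partner A has given up 0.09 e of charge at the transition state, and partner B has taken up 0.09 e of charge at the transition state. Beside that we write the orbitals of the separated partners, where the gap from the HOMO of partner A to the LUMO of partner B at B3LYP-D3(BJ)/def2-SVP, 3.9 eV, is smaller than the gap from the HOMO of partner B to the LUMO of partner A at B3LYP-D3(BJ)/def2-SVP, 6.9 eV.

Now the energies. Barriers are counted from the separated molecules; unless something else is named they are given in enthalpy, in the gas phase, at ωB97M-V/def2-TZVP//B3LYP-D3(BJ)/def2-SVP. The step as a whole comes out with a -46.5 kcal/mol reaction energy in enthalpy between the separate, relaxed molecules of the two sides at ωB97M-V/def2-TZVP//B3LYP-D3(BJ)/def2-SVP in the gas phase. Next we take the saddle point apart into the two distorted partners and what holds them to each other. The 11.4 kcal/mol of electronic energy to distort partner A, the 7.0 kcal/mol of electronic energy to distort partner B and the electronic interaction energy of -16.2 kcal/mol between them add up to the barrier of 2.2 kcal/mol in electronic energy above the separated molecules at B3LYP-D3(BJ)/def2-SVP in the gas phase.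

Last comes the climb itself, which we follow across the levels. Keeping the structures of the saddle point and of the minima on both sides as B3LYP-D3(BJ)/def2-SVP gave them, the barrier in enthalpy above the separated molecules in the gas phase is 2.7 kcal/mol at B3LYP-D3(BJ)/def2-SVP, 3.7 kcal/mol at B3LYP-D3(BJ)/6-31G(d), 8.3 kcal/mol at M06-2X/6-31G(d), 9.7 kcal/mol at M06-2X/def2-TZVP and 8.4 kcal/mol at ωB97M-V/def2-TZVP. The blind forecast of 13.0 kcal/mol for the barrier in enthalpy above the separated molecules at ωB97M-V/def2-TZVP//B3LYP-D3(BJ)/def2-SVP in the gas phase lies 4.6 kcal/mol over the calculated value.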